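`C[CH2:3][C@H:2](C)[C@@H:5](C)[O:6]O`

A: The ring to watch has four atoms: C2, C3, C5 and O6. The reaction as drawn is `C[CH2:3][C@H:2](C)[C@@H:5](C)[O:6]O>>C[CH2:3][C@@H:5](C)[C@H:2](C)[O:6]O`.

B: Name the bonds that change in that ring.

A: C2-C3 breaks and C5-O6 breaks. C5-C3 forms and C2-O6 forms. That makes two bonds lost and two new bonds, all among the four ring atoms.

B: And what does each atom carry in the drawn reactant?

A: C2 carries a hydrogen, a methyl group and the ethyl group, which is attached through C3. C5 carries a hydrogen, a methyl group and the hydroperoxy group, which is attached through O6. C2 and C5 are bonded to each other on both sides of the arrow, and both are stereocentres as drawn. On the right-hand side the ethyl group stands on C5 and the hydroperoxy group stands on C2. The two groups have traded places, and the outer oxygen stays on O6 throughout.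

B: What yardstick do we use for the energies and the bonds?

A: What follows is electronic energy at B3LYP-D3(BJ)/def2-SVP in the gas phase wherever nothing else is named, with each barrier counted from the minimum at the reactant end of the path. For the bonds, the bond orders are of Wiberg's kind, in the IAO basis and the charges are IAO charges.

B: Then take me along the path.

A: Look at C2-C3 and C5-O6 here. 25% into the stretch of the path in which the bonds change, the electronic energy at B3LYP-D3(BJ)/def2-SVP in the gas phase stands at 67.4 kcal/mol above the minimum at the reactant end of the path; C5-C3 is 2.29 Å long (bond order 0.08), C2-O6 is 2.37 Å long (0.03), C2-C3 is 1.86 Å long (0.80), C5-O6 is 2.01 Å long (0.58).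

B: Where does the transition state lie?

A: The transition state comes at 50% of the stretch of the path in which the bonds change. Judged by how far the bond changes have come at the transition state, 50% on average (under 40% early, over 60% late), the transition state is central; the per cent of the stretch says where it lies on the way, which is another measure.

B: How high is the barrier?

A: The calculation gives a barrier of 92.2 kcal/mol in electronic energy above the minimum at the reactant end of the path at B3LYP-D3(BJ)/def2-SVP in the gas phase. Right beside it stands a barrier of 95.3 kcal/mol in electronic energy above the minimum at the reactant end of the path at ωB97M-V/def2-TZVP//B3LYP-D3(BJ)/def2-SVP in the gas phase.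

B: Do the four bonds change together or one after the other?

A: Along the path C5-O6 changes before C5-C3, and along the path C5-O6 changes before C2-O6. In the same way, along the path C2-O6 lags behind C2-C3. The path runs in one stage.

B: And C5-C3 and C2-O6, the bonds that form: where do they stand beyond the transition state?

A: 100% into the stretch of the path in which the bonds change, the electronic energy at B3LYP-D3(BJ)/def2-SVP in the gas phase stands at 27.8 kcal/mol above the minimum at the reactant end of the path; C5-C3 is 1.62 Å long (bond order 0.96), C2-O6 is 1.74 Å long (0.79), C2-C3 is 2.41 Å long (0.02), C5-O6 is 2.46 Å long (0.01). The point at 100% of that stretch is not the path's end: its energy stands 27.8 kcal/mol above the minimum at the product end of the path. The step has a 0.0 kcal/mol reaction energy in electronic energy between the minima at the two ends of the path at B3LYP-D3(BJ)/def2-SVP in the gas phase.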